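Methyl groups sit on every reacting atom, and you can read that straight off the drawing: `C/[N:2]=[N+:4](\C)[N-:8]C.C[C:9]#[C:1]C>>C[N:2]1[N:4](C)[N:8](C)[C:1](C)=[C:9]1C`. As drawn, from left to right, this step is a 1,3-dipolar cycloaddition of an azimine to an alkyne.

Take the left-hand molecule. What is it? A chain of three nitrogens, N2, N4 and N8, and each of them carries one methyl group. N2 is joined to N4 by a double bond, and N4 is joined to N8 by a single bond. N4 carries the formal positive charge, N8 carries the formal negative charge, and N2 is drawn neutral.

And the partner? You have an alkyne with a triple bond between C9 and C1, and one methyl group on each of these two carbons. Those methyl groups are the only substituents on the triple bond.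

Which atoms meet? The two ends of the nitrogen chain meet the two ends of the triple bond. N2 meets C9, and the new bond N2-C9 forms. N8 meets C1, and the new bond N8-C1 forms. As drawn, two bonds form and none breaks. N2-N4 drops to a single bond. C9-C1, a triple bond on the left of the arrow, stands as a double bond on the right. And the middle nitrogen, N4? It gains no new partner: it stays between N2 and N8 and keeps its methyl group.

What is new in the product? A five-membered ring of three nitrogens and two carbons, closed by the two new bonds. Every nitrogen in it is now neutral and bears three single bonds, one of them to its methyl group, and the formal charges are gone.

The geometries come from B3LYP-D3(BJ)/def2-SVP; the barriers, electronic energies in the gas phase, count from the separated molecules. The barrier of this step: 25.4 kcal/mol at B3LYP-D3(BJ)/def2-SVP; 28.6 kcal/mol at B3LYP-D3(BJ)/def2-TZVP; the move, +3.2 kcal/mol. Over 255 steps of the class, computed alike, that change has a median of +5.2 kcal/mol; its middle eight tenths run from +3.7 kcal/mol to +6.3 kcal/mol: this step lies under the lower end of that span. What to allow for on a next step of this class computed alike: 1.5 kcal/mol around the barrier at B3LYP-D3(BJ)/def2-SVP with the class's median added, as in eight of ten or more of these steps. For this step the sum did not come within the allowance: 30.6 kcal/mol, 2.0 kcal/mol from its barrier at B3LYP-D3(BJ)/def2-TZVP.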